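Let us put on the board what the forecaster could see, and what not. It had the two drawn structures, the list of bonds that change, the method and the medium. It had no energy, no distance and no bond order from any calculation.

The starting material is `N[C:8](=[CH2:7])/[C:6](O)=[CH:4]\O` and the product is `N[C:8]1=[C:6](O)[C@@H:4](O)[CH2:7]1`. Read the labels with us. C7 is the methylene end, joined to C8, which carries the amino group. C8 is joined to C6, which carries a hydroxy group, and C6 is joined to C4, which carries the other hydroxy group. So we have a chain of four carbons with double bonds at both ends. In the product C4-C7 forms as a new bond, and the four labelled carbons make a four-membered ring. C6-C4 drops to a single bond, C8-C7 drops to a single bond, and C6-C8 rises to a double bond. C4 becomes a saturated carbon and a stereocentre.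

Now the forecast. The forecaster reasoned that closing the ring would give up the extended conjugation of the open chain with its three lone-pair substituents. It reasoned that building a small ring would cost energy as well, so the step should run against the energy gradient. From that it inferred that the transition state should look like the product, with the chain ends already turned and pyramidal. The forecaster expected the two ends to stand close to each other at the saddle point, on the short side for a closure of this kind. On the barrier, the forecaster argued that the substituents would do nothing much for the cyclic transition state. It expected a height in the usual range for such closures of an unsubstituted chain.

What does the calculation give? We begin with geometry. The saddle point has C4-C7 at 2.23 Å at the transition state, and it carries a single imaginary frequency of 590i cm-1. Beyond it the calculation gives C4-C7 at 1.58 Å at the product end of the path. On the course of the path, the path has a single stage.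

Next we ask how the bonding is shared out at the saddle point, and here a convention is needed: bond orders are Wiberg bond orders in the IAO basis and charges are IAO charges, at B3LYP-D3(BJ)/def2-SVP. The calculation gives a C4-C7 bond order of 0.53 at the transition state and a C6-C8 bond order of 1.41. The two outer bonds of the chain show a C6-C4 bond order of 1.25 and a C8-C7 bond order of 1.27. For the new bond, C4-C7 has made 53% of its change in bond order.

The charges on the two ends are the next thing to look at. The calculation starts with C4 with a charge of 0.01 e at the reactant end of the path and C7 with a charge of -0.44 e. It then gives C4 with a charge of 0.07 e at the transition state and C7 with a charge of -0.37 e.

Only now do we need energies, and again a convention comes with them: barriers are counted from the minimum at the reactant end of the path; unless something else is named they are given in electronic energy, in the gas phase, at ωB97M-V/def2-TZVP//B3LYP-D3(BJ)/def2-SVP. For the climb the calculation gives a barrier of 46.5 kcal/mol in electronic energy above the minimum at the reactant end of the path at ωB97M-V/def2-TZVP//B3LYP-D3(BJ)/def2-SVP in the gas phase. Across the whole step it gives a reaction energy of 4.8 kcal/mol in electronic energy between the minima at the two ends of the path at ωB97M-V/def2-TZVP//B3LYP-D3(BJ)/def2-SVP in the gas phase.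

We go through the guesses one at a time. On the distance between the chain ends: the blind forecast of 2.15 Å for C4-C7 at the transition state came out 0.08 Å too short, which counts as a hit. On the place of the saddle point along the path: the blind forecast that the transition state would be late does not hold: this is a central transition state. On the height: the blind forecast of 40.0 kcal/mol for the barrier in electronic energy above the minimum at the reactant end of the path at ωB97M-V/def2-TZVP//B3LYP-D3(BJ)/def2-SVP in the gas phase came out 6.5 kcal/mol too low.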